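What do the drawn structures show? In both members formaldehyde, `O=[CH2:6]`, meets an isocyanate. In the isopropyl member that isocyanate is `CC(C)[N:2]=[C:8]=O`, in the aminomethyl member `NC[N:2]=[C:8]=O`. The whole reaction of the isopropyl member is written `CC(C)[N:2]=[C:8]=O.O=[CH2:6]>>CC(C)[NH:2][C:8](=O)[CH:6]=O`, that of the aminomethyl member `NC[N:2]=[C:8]=O.O=[CH2:6]>>NC[NH:2][C:8](=O)[CH:6]=O`.

Which bonds change? C8-C6 forms, N2-H6 forms, and C6-H6 breaks. At the saddle point the reacting atoms N2, C8, C6 and H6 make a ring of four atoms. The product is one molecule.

Where does the varied group sit? It is bonded directly to N2, an atom that takes up a new bond to hydrogen. C8 is the neighbour of N2. The isopropyl group puts a carbon with two methyl groups on N2. The aminomethyl group puts a methylene carbon there, and that carbon carries an amino group.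

What would one expect from this alone? The forecaster reasoned that the isopropyl group would release electron density to N2 and on to C8, so that C8 should accept the bond to C6 less willingly. It also thought that the two methyl branches would leave less room where H6 has to arrive. The forecaster argued that the amino nitrogen would pull density away from N2, so that C8 should stay the better acceptor. The forecaster judged the aminomethyl group to be the slimmer of the two. It further pictured that the amino hydrogens might lean toward the formaldehyde oxygen at the saddle point, which it thought would give some extra stabilisation. The forecaster therefore expected the aminomethyl member to have the lower barrier, and it guessed a size for the gap.

A word on the energies comes before any of them: unless something else is named, an energy here is an electronic energy at B3LYP-D3/TZVP in the gas phase, and a barrier is counted from the separate reactants, each as the data set optimised it on its own. The energies are the RGD1 data set's own, at B3LYP-D3/TZVP; the set assigned each saddle point to its reaction with a trained classifier and reports no path followed from any of them at a DFT level; bond orders and charges are ours, at B3LYP-D3(BJ)/def2-SVP on the data set's geometries.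

On which member: the blind forecast that the aminomethyl member would have the lower barrier holds: the barrier in electronic energy at B3LYP-D3/TZVP in the gas phase (above the separate reactants, each as the data set optimised it on its own) for the aminomethyl member, 64.6 kcal/mol, is lower than that for the isopropyl member, 66.9 kcal/mol.

How wide is the gap? In the calculation, the barrier in electronic energy at B3LYP-D3/TZVP in the gas phase (above the separate reactants, each as the data set optimised it on its own) of the aminomethyl member lies 2.3 kcal/mol below that of the isopropyl member. The blind forecast of 2.0 kcal/mol for the gap by which the aminomethyl member would lie below the other, both barriers taken in electronic energy at B3LYP-D3/TZVP in the gas phase (above the separate reactants, each as the data set optimised it on its own), came out 0.3 kcal/mol too small, which counts as a hit.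

How do the two saddle points look? For what follows, charges are IAO charges and bond orders are Wiberg bond orders in the IAO basis, at B3LYP-D3(BJ)/def2-SVP on the data set's geometries. Over both reactions, the transition state is central in both members. The carbon-carbon bond and the breaking bond to hydrogen can be set side by side: at the transition state of the isopropyl member, C8-C6 is less advanced than C6-H6, and at the transition state of the aminomethyl member, C8-C6 is less advanced than C6-H6. Set against each other, the two members are about the same in the share of its change in bond order that C8-C6 has made, the share of its change in bond order that N2-H6 has made, the share of its change in bond order that C6-H6 has made, the charge on C6, the charge on H6 and the charge on C8, all at the transition state.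

What charge sits on the atom that bears the group? The computed charges are -0.39 e on N2 at the transition state of the isopropyl member and -0.41 e on N2 at the transition state of the aminomethyl member.

What of the product side? There, the reaction energy in electronic energy at B3LYP-D3/TZVP in the gas phase (between the molecules of the two sides, each as the data set optimised it on its own) for the isopropyl member, -20.1 kcal/mol, is higher than that for the aminomethyl member, -21.3 kcal/mol.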